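What sits on the reacting atoms? The alkene `C[CH:7]=[CH2:9]` has a methyl group on C7, while C9 is a terminal methylene end. Its partner `C1N[C:1](=[NH:8])[NH:5]1` is a ring of four atoms: C1, two ring nitrogens and one methylene carbon. N5 is one of the ring nitrogens and bears a hydrogen. C1 carries a double bond to N8 outside the ring, and N8 bears H8.

Which bonds have to change to give `C[CH:7]([CH3:9])[NH:5]CN[C:1]#[N:8]`? C9-H8 forms and C7-N5 forms. N8-H8 breaks and N5-C1 breaks, so the small ring is open in the product. C7-C9 drops to a single bond. In the product C1 and N8 make up a cyano group, and C7 carries two methyl groups and N5. The six reacting atoms C9, C7, N5, C1, N8 and H8 form a ring at the saddle point.

What would one expect from the drawings alone? The forecaster reasoned that opening the small ring and the emerging cyano group should make the step comparatively easy. It reasoned that the methyl group on C7 would support positive character there as H8 goes to C9. The forecaster thought that bending H8 away from the imine and attacking a plain alkene with a neutral nitrogen should keep the barrier above that of a fast reaction between two molecules. For the geometry the forecaster argued that handing H8 to the alkene drives steps of this kind, so it expected C9-H8 to be fairly short. It expected N5-C1 to be stretched but not severed. By change in bond order, C9-H8 was expected to be further along than N5-C1.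

How long are the four bonds at the saddle point? The calculation gives C9-H8 at 1.30 Å and C7-N5 at 2.00 Å and N8-H8 at 1.41 Å and N5-C1 at 1.60 Å at the transition state. On the new bond to hydrogen: the forecast of 1.38 Å for C9-H8 is 0.08 Å longer than the calculated value and counts as a hit. On the ring bond: the forecast of 1.80 Å for N5-C1 is 0.20 Å longer than the calculated value.

How far has each bond come? A word on terms: by bond order is meant the Wiberg bond order in the IAO basis, by charge the IAO charge, at B3LYP-D3(BJ)/def2-SVP on the data set's geometries. For the two forming bonds, C9-H8 has made 55% of its change in bond order at the transition state, and C7-N5 has made 47% of its change in bond order. For the two breaking bonds, N8-H8 has made 62% of its change in bond order, and N5-C1 has made 30% of its change in bond order. On the hydrogen transfer and the ring opening: the blind forecast that C9-H8 would be further along than N5-C1 at the transition state holds: at the transition state, C9-H8 is further along than N5-C1. Within the breaking pair, N8-H8 is further along than N5-C1 at the transition state.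

What of the two bonds that only change their order? The calculation finds C1-N8 with a bond order of 2.13 at the transition state and C7-C9 with a bond order of 1.29.

Where does charge sit in the ring of six? The alkene carbons carry 0.05 e on C7 and -0.47 e on C9. The hydrogen between C9 and N8 carries 0.22 e on H8.

Which side does the saddle point look like? Over the four bonds, on average the four forming and breaking bonds stand at 48% of their change in bond order, and the transition state is central.

How high is the barrier? On conventions: energies are given in electronic energy at B3LYP-D3/TZVP in the gas phase, unless something else is named, and a barrier is counted from the separate reactants, each as the data set optimised it on its own. Bond orders and charges are ours, at B3LYP-D3(BJ)/def2-SVP on the geometries of the RGD1 data set; the energies are that set's own, at B3LYP-D3/TZVP; the set assigned the saddle point to this reaction with a trained classifier, and it reports no path followed from it at a DFT level. The calculation gives a 51.7 kcal/mol barrier in electronic energy at B3LYP-D3/TZVP in the gas phase (above the separate reactants, each as the data set optimised it on its own). On that height: the blind forecast of 36.0 kcal/mol for the barrier in electronic energy at B3LYP-D3/TZVP in the gas phase (above the separate reactants, each as the data set optimised it on its own) lies 15.7 kcal/mol under the calculated value.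

How do the two sides compare? The calculation gives a -30.7 kcal/mol reaction energy in electronic energy at B3LYP-D3/TZVP in the gas phase (between the molecules of the two sides, each as the data set optimised it on its own). For the way back it gives a reverse barrier in electronic energy at B3LYP-D3/TZVP in the gas phase (above the product as the data set optimised it on its own) that comes to 82.4 kcal/mol.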